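`Cl[B:2](Cl)[CH2:3]/[CH:1]=[CH:9]/c1ccccc1`

Notes to self on this one, reading the drawing before anything else. Boron B2 carries two chlorine atoms and is bonded to the methylene carbon C3; C3 is joined to C1, and C1 is double-bonded to C9, which bears the phenyl ring. The reaction as drawn: `Cl[B:2](Cl)[CH2:3]/[CH:1]=[CH:9]/c1ccccc1>>Cl[B:2](Cl)[C@H:9](c1ccccc1)[CH:1]=[CH2:3]`. As drawn, from left to right, this step is a 1,3-borotropic shift of an allylboron compound.

Each side is one molecule, and both hold the same atoms, so reactant and product are isomers. The three-carbon chain runs C3, C1, C9. In the reactant, C3 has two hydrogens, C1 has one hydrogen, and C9 has one hydrogen plus the phenyl ring. The double bond C1-C9 is drawn trans, with C3 and the phenyl ring on opposite sides of it. B2 has three bonds, two to chlorine and one to carbon, and carries no formal charge. The two chain ends differ as drawn: C3 has no aryl group on it, while C9 has the phenyl ring.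

Four bonds change. B2-C9 forms. B2-C3 breaks. C3-C1 rises to a double bond. C1-C9 drops to a single bond.

What is new in the product: C9 now bears boron, hydrogen, the phenyl ring and a vinyl group, four different groups, so it is a stereocentre, drawn with one defined configuration. C3 is now a terminal methylene end, and the trans double bond of the reactant is gone. Boron still has its two chlorine atoms and three bonds in all. The phenyl ring and every carbon-hydrogen bond stay as drawn.

In this class one molecule passes through the saddle point; level, geometries and harmonic frequencies: B3LYP-D3(BJ)/def2-SVP; an ideal gas, 298.15 K, 1 atm; barriers count from the reactant at its lowest located minimum. The Gibbs free energy of activation is the electronic barrier plus the changes in zero-point energy and thermal enthalpy, plus the entropy term, which is minus the temperature times the change in entropy. 26.0 kcal/mol in electronic energy, 28.2 kcal/mol in free energy: a correction of +2.2 kcal/mol. One molecule keeps its translation and nearly all its rotation: the entropy term alone comes to +3.2 kcal/mol. Over 131 counted reactions of the class: a median of +2.8 kcal/mol, +1.4 kcal/mol to +4.1 kcal/mol for four in five; here it lies inside that range. A margin of 1.4 kcal/mol around the electronic barrier plus 2.8 kcal/mol took in at least four in five of these reactions: keep it for a further reaction. 26.0 kcal/mol plus 2.8 kcal/mol makes 28.8 kcal/mol; computed: 28.2 kcal/mol; the gap, 0.6 kcal/mol, lies inside the margin.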